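`C1CC1[NH2+:7][BH3-:5].C[C@H](Br)[CH:3]=[O:9]`

The bonds to be made and broken, among H5, H7, C3, O9, B5 and N7, stand in the labelled reaction `C1CC1[NH2+:7][BH3-:5].C[C@H](Br)[CH:3]=[O:9]>>C1CC1[NH:7][BH2:5].C[C@H](Br)[CH2:3][OH:9]`. The step drawn here, read from left to right, is a transfer of two hydrogens from an amine borane to a carbonyl group. The amine borane `[BH3-:5][NH2+:7]C1CC1` has N7 joined to B5, with a formal positive charge on N7 and a formal negative charge on B5. N7 also carries H7, a second hydrogen and a cyclopropyl group, while B5 carries H5 and two further hydrogens. The cyclopropyl group is a three-membered carbon ring. The second reactant, `C[C@H](Br)[CH:3]=[O:9]`, is an aldehyde: C3 bears one hydrogen, is double-bonded to O9 and is joined to a stereogenic carbon that holds a bromine and a methyl group. B5-H5 breaks and H5-C3 forms, with H5 passing from boron to carbon. H7-N7 breaks and H7-O9 forms, with H7 passing from nitrogen to oxygen. C3-O9 drops to a single bond. The product `[BH2:5][NH:7]C1CC1` is drawn without formal charges, with one hydrogen on N7 and two on B5. The product `C[C@H](Br)[CH2:3][OH:9]` is an alcohol: C3 carries two hydrogens, the former H5 among them, and O9 carries the former H7 as a hydroxyl group. All energies are electronic energies in the gas phase; the two levels differ in how the energy is computed, not in the structures: the geometries are those of B3LYP-D3(BJ)/def2-SVP; each reaction energy is taken between the separate, relaxed molecules of the two sides. The reaction energy of this step is -28.1 kcal/mol at M06-2X/def2-TZVP, -25.8 kcal/mol at ωB97M-V/def2-TZVP, a shift of +2.3 kcal/mol. In this class, with 296 steps counted, the same change of level shifts the reaction energy by +2.3 kcal/mol in the median, by +2.0 kcal/mol to +2.7 kcal/mol in eight of ten; this step, one of those counted, lies inside that span. On a further step of the class, the estimate of the reaction energy at ωB97M-V/def2-TZVP is the value at M06-2X/def2-TZVP plus 2.3 kcal/mol, give or take 0.4 kcal/mol, that span's farthest reach from its median; the margin is on the shift between the two levels alone, not on how accurate either level is. Worked on this step, -28.1 kcal/mol plus 2.3 kcal/mol makes -25.8 kcal/mol: the value at ωB97M-V/def2-TZVP, to the tenth.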